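The bonds at stake stand in the reaction `CCC[C:9]1=[C:1](C#N)[C@@H:2]2O[C@H:7]1[CH:6]=[CH:3]2>>CCC[c:9]1[c:1](C#N)[cH:2]o[cH:7]1.[CH:3]#[CH:6]`: C2-C3 and C7-C6 have to break. As drawn, from left to right, this step is a retro-Diels-Alder loss of an alkyne from a 7-oxanorbornadiene to a furan. The reactant `CCC[C:9]1=[C:1](C#N)[C@H:2]2[CH:3]=[CH:6][C@@H:7]1O2` is bicyclic: a six-membered carbon ring holding two carbon-carbon double bonds is spanned by a single oxygen bridge, and this bridge also closes two five-membered rings that share the oxygen. C2 and C7 are the bridgeheads, and each carries one hydrogen and the bridging oxygen. Two carbon links run between them. One passes through C3 and C6, which share the unsubstituted double bond C6-C3 and carry one hydrogen each. The other passes through C1 and C9, which share the substituted double bond C1-C9. C1 bears the cyano group and is bonded to C2; C9 bears the propyl group and is bonded to C7. The two breaking bonds thus start from bridgeheads with different neighbours: C2-C3 from the one beside the cyano-bearing carbon, C7-C6 from the one beside the propyl-bearing carbon.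

Breaking C2-C3 and C7-C6 takes C3 and C6 out of the bicycle as the alkyne `[CH:3]#[CH:6]`, in which C6-C3 rises from a double to a triple bond. What stays behind is the furan `CCC[c:9]1[cH:7]o[cH:2][c:1]1C#N`, a five-membered ring of four carbons and the oxygen. The oxygen keeps its bonds to C2 and C7, the cyano group stays on C1, and the propyl group stays on C9. In the new ring C2-C1 rises to a double bond and C9-C7 rises to a double bond, while C1-C9 drops to a single bond. C2 and C7 each keep their one hydrogen and end as the two carbons flanking the oxygen; each has four neighbours in the reactant and three in the furan. No pair of atoms unbonded in the reactant becomes bonded, so the drawing holds two bonds that break and none that forms, and the other changes are changes of order among bonds already present. One reactant gives two products, the furan and the alkyne.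

At B3LYP-D3(BJ)/def2-SVP in the gas phase: electronic energies, counted from the minimum at the reactant end of the path; a bond's progress is the share made of its change in Wiberg bond order between the path's two ends. The barrier comes to 37.7 kcal/mol, the reaction energy to +11.3 kcal/mol. At the saddle point C2-C3 measures 2.08 Å (bond order 0.42) and C7-C6 measures 2.24 Å (bond order 0.35). On the mean the two breaking bonds have come 60% of their way at the saddle point; the 224 steps of its class computed alike show a median of 60%, eight of ten between 59% and 63%: this step lies at that median. These steps split at their median reaction energy, +11.2 kcal/mol: the less uphill half has its saddle points at a median of 60%, the other half at 61%: within a point of each other: in this class the two halves do not part; this step is of the more uphill half. Taken class by class, 167 classes computed alike: the classes' saddle points lie at a median of 26% in the third with the most downhill median reaction energies (-107.9 kcal/mol to -35.0 kcal/mol), 39% in the middle third, 51% in the third at the uphill end (-7.8 kcal/mol to +38.4 kcal/mol); this step's class, at +11.2 kcal/mol, belongs to the last third; for related steps textbooks know this direction, the more downhill the earlier the saddle point, as the Hammond postulate. Eight of ten or more of the steps of this step's class keep within 3 points of its median; allow for as much on a next step of the class.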